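We begin with what the forecaster could see: the structures, the bonds that change, the level, the medium and the question asked. What it could not see is any number from the calculation, and for the next few minutes we stand where it stood. Let us write the step on the board: `CC[N+:3](=[CH2:4])[O-:1].CC(=O)OC[C:7]#[C:9]C>>CC[N:3]1[CH2:4][C:9](C)=[C:7](COC(C)=O)[O:1]1`. The step drawn here, read from left to right, is a 1,3-dipolar cycloaddition of a nitrone to an alkyne. Partner A is `[CH2:4]=[N+:3]([O-:1])CC`, which bears O1, N3 and C4, and partner B is `C[C:9]#[C:7]COC(C)=O`, which bears C7 and C9.

Look at what is drawn. N3 carries the ethyl group, a formal positive charge, the negatively charged O1 and a double bond to the methylene end C4. The triple bond C9-C7 has the acetoxymethyl group on C7 and a methyl group on C9. Two bonds form, C4-C9 and O1-C7. C4-N3 drops to a single bond, and C9-C7 drops to a double bond. The product as drawn holds a five-membered ring of one oxygen, one nitrogen and three carbons.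

What would somebody guess from these drawings alone? The forecaster thought neither group on the alkyne would activate the triple bond strongly. It reasoned that bending the linear alkyne should hold the barrier up. It reasoned that the unsubstituted C4 should bring the barrier down again. On the geometry, the forecaster thought the electronegative oxygen end would lag. It expected the carbon-oxygen distance at the saddle point to be the longer of the two. The forecaster reasoned that the alkyne geometry would have to reorganise substantially. It judged that this would make the transition state central.

Now we open the calculation and start with the geometry. The optimised saddle point has C4-C9 at 2.15 Å at the transition state. The forecast of 2.20 Å for C4-C9 is 0.05 Å longer than the calculated value and counts as a hit. Turning to the other forming bond, the structure shows O1-C7 at 2.13 Å. The forecast of 2.35 Å for O1-C7 is 0.22 Å longer than the calculated value. At the other end of the path we find C4-C9 at 1.51 Å at the product end of the path and O1-C7 at 1.36 Å.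

How far have these bonds come? Here we need one definition. By bond order is meant the Wiberg bond order in the IAO basis, by charge the IAO charge, at B3LYP-D3(BJ)/def2-SVP. At the saddle point the board gets a bond order of 0.36 for C4-C9 at the transition state and a bond order of 0.30 for O1-C7. The bonds already present in the partners stand with a bond order of 1.39 for C4-N3, a bond order of 2.41 for C9-C7 and a bond order of 1.23 for N3-O1. Against the whole path, C4-C9 stands at 36% of its change in bond order, and O1-C7 stands at 28% of its change in bond order. The two forming bonds have made 32% of their change in bond order on average. Where does that leave the saddle point on the path? The blind forecast that the transition state would be central does not hold: the saddle point is early.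

Next come the frontier orbitals of the separate partners. The calculation places the HOMO of partner A at -6.1 eV at B3LYP-D3(BJ)/def2-SVP and the LUMO of partner A at -0.7 eV at B3LYP-D3(BJ)/def2-SVP. Partner B has the HOMO of partner B at -7.1 eV at B3LYP-D3(BJ)/def2-SVP and the LUMO of partner B at 0.2 eV at B3LYP-D3(BJ)/def2-SVP. The gap from the HOMO of partner A to the LUMO of partner B at B3LYP-D3(BJ)/def2-SVP, 6.4 eV, and the gap from the HOMO of partner B to the LUMO of partner A at B3LYP-D3(BJ)/def2-SVP, 6.4 eV, are about the same. How much charge crosses between the partners at the saddle point? Partner A has given up 0.03 e of charge at the transition state, and partner B has taken up 0.03 e of charge at the transition state.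

Only now do we write energies on the board. The setting, unless another is named: electronic energy with zero-point energy, ωB97M-V/def2-TZVP//B3LYP-D3(BJ)/def2-SVP, the gas phase, with a barrier measured from the separated molecules. Between the two ends of the path stands a reaction energy of -47.1 kcal/mol in electronic energy with zero-point energy between the separate, relaxed molecules of the two sides at ωB97M-V/def2-TZVP//B3LYP-D3(BJ)/def2-SVP in the gas phase. What does the climb to the saddle point cost, and what pays for it? We split it into its parts. The 13.5 kcal/mol of electronic energy to distort partner A, the 11.5 kcal/mol of electronic energy to distort partner B and the electronic interaction energy of -18.2 kcal/mol between them add up to the barrier of 6.8 kcal/mol in electronic energy above the separated molecules at B3LYP-D3(BJ)/def2-SVP in the gas phase. Finally, we take the height of the climb across the methods on our list. One set of structures, the saddle point and the minima on both sides as optimised at B3LYP-D3(BJ)/def2-SVP, gives a barrier in electronic energy with zero-point energy above the separated molecules in the gas phase of 8.3 kcal/mol at B3LYP-D3(BJ)/def2-SVP, 7.6 kcal/mol at B3LYP-D3(BJ)/6-31G(d), 7.3 kcal/mol at PBE0-D3(BJ)/def2-SVP, 12.0 kcal/mol at PBE0-D3(BJ)/def2-TZVP and 14.0 kcal/mol at ωB97M-V/def2-TZVP. The blind forecast of 17.5 kcal/mol for the barrier in electronic energy with zero-point energy above the separated molecules at ωB97M-V/def2-TZVP//B3LYP-D3(BJ)/def2-SVP in the gas phase lies 3.5 kcal/mol over the calculated value.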